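The bonds to be made and broken are read off the reaction as drawn, `C[C:5](=[O:8])/[CH:7]=[CH:4]\[O:3][SiH2:9]c1ccc(C#N)cc1>>C/[C:5]([O:8][SiH2:9]c1ccc(C#N)cc1)=[CH:7]/[CH:4]=[O:3]`: O8-Si9 forms and O3-Si9 breaks. As drawn, from left to right, this step is a 1,5-shift of a silyl group between the two oxygens of a silyl enol ether of a 1,3-dicarbonyl compound. The reactant is a neutral molecule with no formal charge on any atom, and its open-chain backbone runs from the methyl group through C5, C7 and C4 to O3. C5 is a ketone carbon: it bears the methyl group, carries O8 by a double bond and is joined to C7 by a single bond. O8 is bonded to C5 alone. C7 and C4 each bear one hydrogen and are linked by a double bond, on which C5 and O3 stand cis. O3 is held by single bonds to C4 and to Si9. Si9 has four substituents: O3, two hydrogens and a six-membered benzene ring, whose para position carries the cyano group. The two hydrogens and the benzene ring stay on silicon throughout, and the only partner that silicon exchanges is the oxygen, O3 for O8. Four further bonds change along the backbone. C5-C7 rises to a double bond and C4-O3 rises to a double bond, while O8-C5 drops to a single bond and C7-C4 drops to a single bond. The product `C/[C:5](=[CH:7]/[CH:4]=[O:3])[O:8][SiH2:9]c1ccc(C#N)cc1` is an isomer of the reactant. New in it are the O8-Si9 bond and an aldehyde group, in which C4 bears one hydrogen and O3 is the carbonyl oxygen. C5 now bears the methyl group, O8 and the double bond to C7, on which O8 and C4 stand cis. On geometries from B3LYP-D3(BJ)/def2-SVP throughout: electronic energies in the gas phase, with barriers from the reactant at its lowest located minimum. Between B3LYP-D3(BJ)/def2-SVP and ωB97M-V/def2-TZVP this step's barrier moves by -1.0 kcal/mol: from 4.6 kcal/mol to 3.6 kcal/mol. Its class, 49 steps computed alike, has a median of +0.1 kcal/mol for that change, with eight of ten from -0.5 kcal/mol to +0.5 kcal/mol: this step lies under the lower end of that span. The class's median move, +0.1 kcal/mol, is small: what counts on a next step of this class computed alike is the allowance: the barrier at B3LYP-D3(BJ)/def2-SVP with the median added came within 0.6 kcal/mol of the barrier at ωB97M-V/def2-TZVP in eight of ten or more of these steps. Tried on this step: 4.7 kcal/mol expected, 3.6 kcal/mol found at ωB97M-V/def2-TZVP: off by 1.1 kcal/mol, outside the allowance.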